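`C[N+:4](=[CH2:7])[CH2-:8].CO[C:5](C)=[CH2:9]>>CO[C@@:5]1(C)[CH2:8][N:4](C)[CH2:7][CH2:9]1`

`CC/[CH:7]=[N+:4](/C)[CH2-:8].CO[C:5](C)=[CH2:9]>>CC[C@H:7]1[N:4](C)[CH2:8][C@:5](C)(OC)[CH2:9]1`

One class holds both reactions shown: taken from left to right as drawn, either one is a 1,3-dipolar cycloaddition of an azomethine ylide to an alkene.

The single change between the two reactions lies at C7: where the hydrogen member has a second hydrogen on that carbon, the ethyl member has an ethyl group. The left-hand side of each member holds two molecules. One is the ylide, in which N4 carries a formal positive charge and a methyl group, with a double bond to C7 and a single bond to C8, and C8 carries a formal negative charge. The other is an alkene with a double bond between C5 and C9, a methyl group and a methoxy group on C5, and a methylene end at C9. The right-hand side holds one neutral molecule, a saturated five-membered ring running from N4 through C7, C9, C5 and C8 back to N4. C7-C9 and C8-C5 form as new bonds. C7-N4 drops to a single bond, and C9-C5 drops to a single bond. The ethyl group stands directly on an atom whose bonds change, on both sides: on the left-hand side at the carbon end of the C7-N4 double bond, on the right-hand side on the ring carbon C7, bonded to N4 and C9. The hydrogen member's ring has one drawn stereocentre, C5; the ethyl member's has two, C5 and C7.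

Lower means more negative or less positive, and a lower member is named only where the two differ by more than 1.0 kcal/mol; reactants and products keep the structures optimised at B3LYP-D3(BJ)/def2-SVP, at whichever level their energy is computed; both reaction energies are defined alike: the difference between the separate, relaxed molecules of the two sides, with the left-hand side subtracted; the four reaction energies are electronic energies, computed for the gas phase.

At B3LYP-D3(BJ)/def2-SVP the hydrogen member shows a reaction energy of -62.7 kcal/mol, the ethyl member one of -60.7 kcal/mol: the hydrogen member is lower in reaction energy by 2.0 kcal/mol.

The hydrogen member has a reaction energy of -55.3 kcal/mol at B3LYP-D3(BJ)/def2-TZVP, the ethyl member one of -53.1 kcal/mol; the difference comes to 2.2 kcal/mol, and the lower value belongs to the hydrogen member.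

The difference, the ethyl member's reaction energy less the hydrogen member's, is what a formal exchange would cost or give: the ethyl member's reaction forwards together with the hydrogen member's backwards.

From B3LYP-D3(BJ)/def2-SVP to B3LYP-D3(BJ)/def2-TZVP, +7.4 kcal/mol is the shift of the hydrogen member's reaction energy and +7.6 kcal/mol that of the ethyl member's; the difference was +2.0 kcal/mol and becomes +2.2 kcal/mol: a change of 0.2 kcal/mol.

In this class, where 381 pairs of 354 reactions are counted, this change of level shifts a reaction energy by 6.7 kcal/mol and the difference within a pair by 0.5 kcal/mol, median sizes; in eight pairs out of ten the difference changes by at most 1.1 kcal/mol; for the 298 pairs that can be ranked at B3LYP-D3(BJ)/def2-SVP, the ranking at B3LYP-D3(BJ)/def2-TZVP is the same in 260, reversed in none and too close to call in 38; that count includes this pair.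

For a pair of the class that was not counted, take the difference as it stands at B3LYP-D3(BJ)/def2-SVP and use that value at B3LYP-D3(BJ)/def2-TZVP: eight pairs out of ten stay within 1.1 kcal/mol; the ranking is kept in 260 of 298 ranked pairs; one reaction energy alone shifts by 6.7 kcal/mol in the median, at least double the 0.5 kcal/mol of a difference; the 1.1 kcal/mol reflects how the differences scatter, not how accurate either level is.

This pair: a change of 0.2 kcal/mol in the difference, within the 1.1 kcal/mol that covers eight pairs in ten; the ranking is the same both times: the hydrogen member lies lower at B3LYP-D3(BJ)/def2-SVP and at B3LYP-D3(BJ)/def2-TZVP.

How often such an estimate holds was counted on some computed cases of the class; for further cases it may hold less often.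

On the same geometries the more reliable ωB97M-V/def2-TZVP gives reaction energies of -67.7 kcal/mol for the hydrogen member and -66.0 kcal/mol for the ethyl member.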